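`C[C:8]([CH2:7][O:6][CH:3]=[CH2:2])=[CH2:5]`

Notes to self on this one. The ring of atoms where the bonds change has six members and reads C2, C3, O6, C7, C8, C5, then back to C2; at the saddle point it is a chair. The reactant, `C=COCC(=C)C`, is an open-chain ether, labelled `C[C:8]([CH2:7][O:6][CH:3]=[CH2:2])=[CH2:5]`. O6 carries two arms. In one arm, C3 bears a single hydrogen, is bonded to O6 and is double-bonded to the methylene end C2. In the other arm, O6 is bonded to the methylene carbon C7, and C7 to C8. C8 carries a methyl group and is double-bonded to a second methylene end, C5. That methyl group is the one substituent on the reacting atoms, and it sits on the central carbon of the three-carbon arm; C2, C3, C5 and C7 carry hydrogens alone.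

Now the step itself. C2-C5 forms, joining the two methylene ends, and O6-C7 breaks, cutting the ether link. In the same step, C3-O6 rises to a double bond and C7-C8 rises to a double bond, while C2-C3 drops to a single bond and C8-C5 drops to a single bond.

The product is `C=C(C)CCC=O`, labelled `C[C:8](=[CH2:7])[CH2:5][CH2:2][CH:3]=[O:6]`: an open-chain unsaturated aldehyde. The old ether oxygen O6 is now the carbonyl oxygen of the aldehyde, and C3 is the aldehyde carbon, still with its hydrogen. The chain runs from C3 through the two neighbouring methylene carbons C2 and C5 to C8. The methyl group stays on C8, and C7 is now the terminal methylene of the alkene at the far end of the chain.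

This reaction's class has a card, which rests on 55 reactions of our own computing; each is, as drawn, a Claisen-type [3,3]-sigmatropic rearrangement of an allyl vinyl or allyl aryl ether, sulfide or amine, and has a path that joins its two ends; all of them are computed here along the path that passes through a chair-shaped saddle point, and start from a 5-substituted allyl vinyl ether. At ωB97M-V/def2-TZVP//B3LYP-D3(BJ)/def2-SVP in the gas phase, all energies are electronic; a barrier counts from the minimum at the reactant end of the path. The card's median barrier is 30.3 kcal/mol, and eight of ten of its barriers lie between 26.8 kcal/mol and 32.8 kcal/mol. With each member left out in turn, the median of the others misses its barrier by 1.9 kcal/mol on the mean and comes within two kcal/mol for 62% of them. Left out in its turn, this reaction is given 30.3 kcal/mol. Calculated, the barrier is 32.8 kcal/mol. That lies at the upper edge of the span of the card's middle eight tenths. The estimate came out 2.5 kcal/mol too low, a miss larger than the card's mean error of 1.9 kcal/mol. At the saddle point, C2-C5 measures 2.24 Å to 2.38 Å in eight of ten of the card's reactions, 2.32 Å by the card's estimate and 2.34 Å in the calculation; O6-C7 measures 1.82 Å to 1.93 Å in eight of ten of the card's reactions, 1.90 Å by the card's estimate and 1.92 Å in the calculation. The saddle point is central, judged by how far the bond changes have come.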